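`C[Si](C)(C)[C:1](=[CH2:6])[CH-:5][N+:2](C)=[CH2:4]>>C[Si](C)(C)[C:1]1=[CH:5][N:2](C)[CH2:4][CH2:6]1`

`CC(C)(C)O[C:1](=[CH2:6])[CH-:5][N+:2](C)=[CH2:4]>>CC(C)(C)O[C:1]1=[CH:5][N:2](C)[CH2:4][CH2:6]1`

The two reactions drawn here belong to one class: read from left to right, each is a 1,5-electrocyclisation of a C-vinyl azomethine ylide.

What stays the same in the trimethylsilyl member and the tert-butoxy member is an open chain of five atoms. The methylene carbon C6 is doubly bonded to C1, and C1 is singly bonded to C5. C5 carries one hydrogen and the formal negative charge, and is bonded to N2. N2 carries the formal positive charge and a methyl group, and is doubly bonded to the methylene carbon C4. In both reactions the two ends of this chain join: the C4-C6 bond forms, and no bond breaks. In the same step, N2-C4 drops to a single bond, C1-C6 drops to a single bond, and C5-C1 rises to a double bond. The one group that is changed stands on C1: trimethylsilyl, attached through silicon, or tert-butoxy, attached through oxygen. C1 forms and breaks no bond as drawn, and it is bonded to C6, one of the two atoms of the new bond. Each product is a neutral five-membered ring containing one nitrogen atom, which bears the methyl group. The changed group remains on the ring, at one carbon of its double bond.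

One set of geometries, from B3LYP-D3(BJ)/def2-SVP, serves both levels; gaps of 1.0 kcal/mol or less are left uncalled; every barrier below is an electronic energy in the gas phase; either member's barrier starts from the reactant at its lowest located minimum.

At B3LYP-D3(BJ)/def2-SVP the barrier is 8.2 kcal/mol for the trimethylsilyl member and 10.1 kcal/mol for the tert-butoxy member; the gap is 1.9 kcal/mol, and the lower barrier is the trimethylsilyl member's.

For the trimethylsilyl member the barrier at ωB97M-V/def2-TZVP is 7.5 kcal/mol, for the tert-butoxy member it is 9.5 kcal/mol; the trimethylsilyl member's is the lower by 2.0 kcal/mol.

Between B3LYP-D3(BJ)/def2-SVP and ωB97M-V/def2-TZVP the two barriers move by -0.7 kcal/mol (the trimethylsilyl member) and -0.6 kcal/mol (the tert-butoxy member); the tert-butoxy member's barrier less the trimethylsilyl member's makes a gap of +1.9 kcal/mol before the change and of +2.0 kcal/mol after, a move of 0.1 kcal/mol.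

Across 123 counted pairs of 79 reactions in this class, the same change of level moves a barrier by 0.8 kcal/mol in the median and a pair's gap by 0.3 kcal/mol, sizes without sign; eight of ten gaps move by 1.1 kcal/mol or less; counted over the 61 pairs whose gap is called at B3LYP-D3(BJ)/def2-SVP: the same order at ωB97M-V/def2-TZVP in 50, the other order in none, too close to call in 11; this pair is among those counted.

Should a further pair of this class come up, take the gap at B3LYP-D3(BJ)/def2-SVP as the estimate of the gap at ωB97M-V/def2-TZVP, usually to within 1.1 kcal/mol; a single barrier is another matter: its median move, 0.8 kcal/mol, is at least twice the gap's, 0.3 kcal/mol; none of these numbers says how accurate either level is.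

With 0.1 kcal/mol, the move of this pair's gap lies within the 1.1 kcal/mol that eight of ten keep; the order of the two holds, with the trimethylsilyl member the lower at B3LYP-D3(BJ)/def2-SVP as at ωB97M-V/def2-TZVP.

How often such an estimate holds was counted on some computed cases of the class; for further cases it may hold less often.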